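`c1coc([C:6]#[CH:5])n1.C[S:4][OH:8]`

Three bonds are at stake, and each is to be read off the drawing and taken on trust from nobody: C5-H8 and C6-S4 have to form, and O8-H8 has to break, in `c1coc([C:6]#[CH:5])n1.C[S:4][OH:8]>>C[S@:4]([C:6](c1ncco1)=[CH2:5])=[O:8]`. On the left, H8 is bonded to O8, O8 to S4, and S4 carries a methyl group. C5 is the terminal carbon of the alkyne and bears its own hydrogen; C6 is the inner alkyne carbon and bears the ring. That ring has five atoms, among them one oxygen and one nitrogen. On the right, S4 is bonded to the methyl group, to O8 and to C6, and the former H8 stands on C5. O8 stays bonded to S4 on both sides, by a bond drawn as single on the left and as double on the right. C5-C6 is drawn as a triple bond on the left and as a double bond on the right.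

The step drawn here, read from left to right, is a syn addition of a sulfenic acid to an alkyne over five centres, giving the vinyl sulfoxide.

The way from left to right, through C5, C6, S4, O8 and H8, has to come from a calculation. In what follows, unless something else is named, an energy here is an electronic energy at B3LYP-D3(BJ)/def2-SVP in the gas phase and a barrier is counted from the complex of the two partners. Each changing bond gets a length and a bond order, and the bond orders are of Wiberg's kind, in the IAO basis.

Take the three bonds named at the outset. Where do C5-H8, C6-S4 and O8-H8 stand near the start of the stretch in which they change? At 2% of the stretch of the path in which the bonds change, the electronic energy at B3LYP-D3(BJ)/def2-SVP in the gas phase is 5.9 kcal/mol above the complex of the two partners, with C5-H8 at 2.01 Å (bond order 0.05), C6-S4 at 2.80 Å (0.08), O8-H8 at 0.98 Å (0.82).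

Where on that stretch does the transition state lie? The transition state is reached at 53% of the stretch of the path in which the bonds change. How high is it? The climb comes out as a barrier of 10.7 kcal/mol at B3LYP-D3(BJ)/def2-SVP in the gas phase, in electronic energy, above the complex of the two partners. Beside it stands a barrier of 13.8 kcal/mol at ωB97M-V/def2-TZVP//B3LYP-D3(BJ)/def2-SVP in the gas phase, in electronic energy, above the complex of the two partners. How far have C5-H8, C6-S4 and O8-H8 come at that point? Early or late is judged here by the bond orders: on average the three forming and breaking bonds have come 32% of their way at the transition state (early under 40%, late over 60%), which makes it early; the place on the way, in per cent of the stretch, is a second measure.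

Now the hydrogen itself. Does H8 leave O8 in one motion with its arrival on C5, or does one of the two bonds run ahead of the other? Along the path O8-H8 and C5-H8 change together, and O8-H8 and C5-H8 are about equally far along at the transition state. And C6-S4, the bond to sulfur: how does it stand against those two at the transition state? At the transition state, C5-H8 is less advanced than C6-S4, and at the transition state, C6-S4 is further along than O8-H8. The path has a single stage.

What remains of O8-H8, and where do C5-H8 and C6-S4 stand, at the far edge of the stretch? At 99% of the stretch of the path in which the bonds change, the electronic energy at B3LYP-D3(BJ)/def2-SVP in the gas phase is 16.8 kcal/mol below the complex of the two partners, with C5-H8 at 1.10 Å (bond order 0.88), C6-S4 at 1.98 Å (0.76), O8-H8 at 1.94 Å (0.05). At 99% of that stretch the path is not yet at its end: the energy there lies 6.3 kcal/mol above the minimum at the product end of the path. The calculation gives a reaction energy of -23.1 kcal/mol at B3LYP-D3(BJ)/def2-SVP in the gas phase, in electronic energy, between the minima at the two ends of the path. The def2-SVP basis is too small for the bonds of oxidised sulfur. For steps of this kind the more reliable ωB97M-V/def2-TZVP puts the reaction energy about 7 kcal/mol lower than B3LYP-D3(BJ)/def2-SVP does, which would make it about -30 kcal/mol for this step.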